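The ring to watch in `c1ccc([N+:9](=[CH2:2])[O-:3])cc1.c1cncc([C:8]#[CH:4])c1>>c1ccc([N:9]2[CH2:2][CH:4]=[C:8](c3cccnc3)[O:3]2)cc1` is the ring of five reacting atoms at the saddle point: C2, N9, O3, C8 and C4. As drawn, from left to right, this step is a 1,3-dipolar cycloaddition of a nitrone to an alkyne.

Start with the left side. The nitrone `[CH2:2]=[N+:9]([O-:3])c1ccccc1` has a methylene end, C2, double-bonded to N9. N9 also carries the phenyl ring and O3, with a formal plus charge on N9 and a formal minus charge on O3. The alkyne `[CH:4]#[C:8]c1cccnc1` is open at one end: C4 bears the hydrogen and C8 bears the pyridine ring. Reading across to `[CH:4]1=[C:8](c2cccnc2)[O:3][N:9](c2ccccc2)[CH2:2]1`, two bonds form, C2-C4 and O3-C8, and they close a ring of five atoms in the product. C2-N9 drops to a single bond. C4-C8, triple on the left, is double in the product.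

Two practical questions come next. How high is the barrier to joining these two molecules? And how much does that number differ from level to level? The saddle point and the minima on both sides were optimised at B3LYP-D3(BJ)/def2-SVP, and the other levels are single points on those structures.

The level is B3LYP-D3(BJ)/def2-SVP in the gas phase, the energies are given in electronic energy and a barrier is counted from the separated molecules, unless something else is named. For this nitrone and this alkyne, the calculation finds a barrier of 3.1 kcal/mol above the separated molecules, in electronic energy at B3LYP-D3(BJ)/def2-SVP in the gas phase. Next in line is a change of basis set, with the functional kept. That single point brings a barrier of 2.4 kcal/mol above the separated molecules, in electronic energy at B3LYP-D3(BJ)/6-31G(d)//B3LYP-D3(BJ)/def2-SVP in the gas phase. Then comes a change of functional, with that basis set kept. This second single point gives a barrier of 5.7 kcal/mol above the separated molecules, in electronic energy at M06-2X/6-31G(d)//B3LYP-D3(BJ)/def2-SVP in the gas phase.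

Now the reaction energies, in the same order of levels. Over the whole step the calculation puts a reaction energy of -55.5 kcal/mol between the separate, relaxed molecules of the two sides, in electronic energy at B3LYP-D3(BJ)/def2-SVP in the gas phase. The first single point shows a reaction energy of -55.4 kcal/mol between the separate, relaxed molecules of the two sides, in electronic energy at B3LYP-D3(BJ)/6-31G(d)//B3LYP-D3(BJ)/def2-SVP in the gas phase. The second shows a reaction energy of -59.3 kcal/mol between the separate, relaxed molecules of the two sides, in electronic energy at M06-2X/6-31G(d)//B3LYP-D3(BJ)/def2-SVP in the gas phase.

How far does each single point stand from the level of the structures themselves? Taking the first single point, in electronic energy in the gas phase, the change from B3LYP-D3(BJ)/def2-SVP to B3LYP-D3(BJ)/6-31G(d)//B3LYP-D3(BJ)/def2-SVP moves the barrier, counted from the separated molecules, by 0.7 kcal/mol: the two values count as about the same. For the second single point, in electronic energy in the gas phase, the change from B3LYP-D3(BJ)/def2-SVP to M06-2X/6-31G(d)//B3LYP-D3(BJ)/def2-SVP raises the barrier, counted from the separated molecules, by 2.6 kcal/mol. Outside that comparison, ωB97M-V/def2-TZVP, which benchmarks usually find more accurate, gives this step a barrier of 8.5 kcal/mol and a reaction energy of -54.3 kcal/mol on the same geometries.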